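The question is which bonds change in the step `CCOc1ccc(-[c:2]2[n:8][n:6][n:3](C)[n:1]2)cc1>>CCOc1ccc([C:2]#[N+:1][N-:3]C)cc1.[N:8]#[N:6]`, and what the calculation gives for its barrier. C2, the one carbon of the tetrazole ring, carries a phenyl ring, and that phenyl ring has an ethoxy group at the position para to C2. N1, N6 and N8 bear no group beyond the ring. N3 carries a methyl group. As drawn, from left to right, this step is a loss of dinitrogen from a 2,5-disubstituted tetrazole to a nitrile imine. The reactant `CCOc1ccc(-[c:2]2[n:8][n:6][n:3](C)[n:1]2)cc1` is one molecule with no formal charge on any atom. Its tetrazole ring has five atoms, one carbon and four nitrogens, and runs from C2 through N8, N6, N3 and N1 back to C2. C2 is bonded to N8 and N1, and N3 stands between N6 and N1, two ring bonds away from C2. Two ring bonds break in this step: C2-N8 and N3-N6. These are the two bonds on either side of N6-N8, and their loss cuts the ring into two pieces. N6 and N8 leave as dinitrogen, `[N:8]#[N:6]`, with N6-N8 drawn as a triple bond. C2, N1 and N3 stay joined as an open chain in `CCOc1ccc([C:2]#[N+:1][N-:3]C)cc1`, where C2-N1 is drawn as a triple bond, N1 bears a formal positive charge and N3 bears a formal negative charge beside its methyl group. C2 keeps the phenyl ring with its ethoxy group. Barriers from the reactant at its lowest located minimum, in electronic energy, in the gas phase, on geometries optimised at B3LYP-D3(BJ)/def2-SVP. From B3LYP/def2-SVP to B3LYP-D3(BJ)/def2-SVP this step's barrier goes from 44.2 kcal/mol to 43.9 kcal/mol: by -0.3 kcal/mol. The 125 steps of its class computed alike show 0.0 kcal/mol in the median for that change, eight of ten between -0.5 kcal/mol and +0.2 kcal/mol: this step lies inside that span. Between B3LYP/def2-SVP and B3LYP-D3(BJ)/def2-SVP the class's median move is small, 0.0 kcal/mol: on a next step of this class computed alike it is the allowance that counts: 0.5 kcal/mol around the barrier at B3LYP/def2-SVP with the median added, as in eight of ten or more of these steps. For this step the sum is 44.2 kcal/mol and the barrier at B3LYP-D3(BJ)/def2-SVP 43.9 kcal/mol: 0.3 kcal/mol apart, within the allowance.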